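In the step `O=[C:3]1[CH2:6][CH2:7][N:9]1c1ccc(Cl)cc1>>O=[C:3]=[N:9]c1ccc(Cl)cc1.[CH2:6]=[CH2:7]`, which bonds change, between which atoms, and how does this step stand among others of its class? The step drawn here, read from left to right, is a [2+2] cycloreversion of a beta-lactam to an alkene and an isocyanate. The bonds that have to break are C6-C3 and C7-N9, and no pair of atoms is joined on the product side that was apart in the reactant. The new bonds are second bonds between atoms already linked: C6-C7 rises to a double bond and N9-C3 rises to a double bond. The reactant `O=[C:3]1[CH2:6][CH2:7][N:9]1c1ccc(Cl)cc1` is a beta-lactam, a four-membered ring of C3, C6, C7 and N9. C3 is the carbonyl carbon of that ring, with an oxygen doubly bonded to it. C6 and C7 are methylene groups, each carrying two hydrogens. N9 carries no hydrogen; its substituent is a phenyl ring with a chlorine para to the nitrogen. The product side holds two separate molecules. One, `O=[C:3]=[N:9]c1ccc(Cl)cc1`, is the aryl isocyanate, in which C3 is bound to its oxygen and to N9, each by a double bond. The other, `[CH2:6]=[CH2:7]`, is ethene, built from C6 and C7 with their hydrogens. The comparison is of electronic energies in the gas phase; a reaction energy is the difference between the separate, relaxed molecules of the two sides; only the level of the energy changes: the geometries are those of B3LYP-D3(BJ)/def2-SVP. The reaction energy of this step is 21.1 kcal/mol at B3LYP-D3(BJ)/def2-SVP, 14.5 kcal/mol at B3LYP-D3(BJ)/def2-TZVP, a shift of -6.6 kcal/mol. Over 46 counted steps of this class, the median shift is -6.6 kcal/mol and eight of ten fall between -7.4 kcal/mol and -6.4 kcal/mol; among those counted, this step lies inside that span. Given a further step of the class, the reaction energy at B3LYP-D3(BJ)/def2-TZVP is estimated as the one at B3LYP-D3(BJ)/def2-SVP less 6.6 kcal/mol, usually to within 0.8 kcal/mol, as far as that span reaches from the median; the margin is on the shift between the two levels alone, not on how accurate either level is. Worked on this step, 21.1 kcal/mol less 6.6 kcal/mol makes 14.5 kcal/mol: the value at B3LYP-D3(BJ)/def2-TZVP, to the tenth.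

How often such an estimate holds was counted on some computed cases of the class; for further cases it may hold less often.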